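`O=c1o[cH:3][cH:2][cH:1][cH:7]1.CO/[CH:6]=[CH:9]\C>>CO[C@H:6]1[C@@H:7]2C(=O)O[C@@H:3]([CH:2]=[CH:1]2)[C@H:9]1C`

`O=c1o[cH:3][cH:2][cH:1][cH:7]1.CC/[CH:6]=[CH:9]\C>>CC[C@@H:6]1[C@H:7]2C(=O)O[C@H:3]([CH:2]=[CH:1]2)[C@@H:9]1C`

Read from left to right, both reactions drawn here are of one class: each is a Diels-Alder reaction of a 2-pyrone with an alkene.

Common to the methoxy member and the ethyl member is the pyrone, a ring that holds a ring oxygen and, bound to it, a carbonyl carbon. The other ring atoms run in the sequence C3, C2, C1, C7, with C3 bound to the ring oxygen and C7 to the carbonyl carbon. Common as well is the alkene bond C6-C9, with a methyl group on C9. In both members two bonds form, C7-C6 and C3-C9, and no bond breaks as drawn. C6-C9 drops to a single bond, C7-C1 and C2-C3 each drop to a single bond, and C1-C2 rises to a double bond. The one group that differs stands on C6, an atom that gains a bond in the reaction: the methoxy member carries there a methoxy group, joined through its oxygen, and the ethyl member an ethyl group, joined through its methylene carbon. Each product is a bridged bicyclic lactone with C3 and C7 as bridgeheads, linked by the saturated C6-C9 bridge, the alkene bridge C1-C2 and the ester bridge of the lactone.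

Each structure is optimised at B3LYP-D3(BJ)/def2-SVP, and the harmonic frequencies are computed on it at the same level; both members' barriers are counted from the separated molecules; gaps of 1.0 kcal/mol or less are left uncalled; the barriers are told at B3LYP-D3(BJ)/def2-SVP, in the gas phase, all of them; a free energy here means 298.15 K and an ideal gas at 1 atm for every molecule; two freely moving molecules have become one body at the saddle point, which trades translation and rotation for vibration, and the free energy counts this trade where the electronic energy does not.

The barriers in electronic energy are 13.5 kcal/mol for the methoxy member and 16.3 kcal/mol for the ethyl member, a gap of 2.8 kcal/mol with the methoxy member as the lower.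

In free energy the calculation gives 29.0 kcal/mol for the methoxy member and 31.8 kcal/mol for the ethyl member; the methoxy member's is the lower by 2.8 kcal/mol.

Between electronic energy and free energy the two barriers move by +15.5 kcal/mol (the methoxy member) and +15.5 kcal/mol (the ethyl member): taken as the ethyl member's barrier less the methoxy member's, the gap is +2.8 kcal/mol before the change and after, no move to the tenth.

Taking the counted pairs of the class together, 178 pairs of 125 reactions, the same change of the kind of energy moves a barrier by 15.0 kcal/mol in the median and a pair's gap by 0.4 kcal/mol, sizes without sign; eight of ten gaps move by 0.7 kcal/mol or less; 128 of the pairs have a gap that is called in electronic energy: in free energy the order is kept in 116 of these, turned round in 1 and too close to call in 11; this pair is among those counted.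

If a further pair of this class is in question, the estimate of the gap in free energy is the gap in electronic energy, to within 0.7 kcal/mol in eight cases of ten; the barriers themselves move at least twice as far: 15.0 kcal/mol in the median against 0.4 kcal/mol; how true the harmonic treatment is lies outside these numbers.

Here the gap moves by 0.0 kcal/mol and so lies within the 0.7 kcal/mol that eight of ten keep; the methoxy member has the lower barrier in electronic energy and in free energy alike: the order holds.

How often such an estimate holds was counted on some computed cases of the class; for further cases it may hold less often.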